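Here is the problem on the board: `C[CH:6]([O:3]O)[C:8](C#N)=[CH2:5]>>C/[CH:6]=[C:8](\C#N)[CH2:5][O:3]O`. How high is the barrier of this step, and what kind of transition state does it have, early, central or late? Unless something else is named, an energy here is an electronic energy at B3LYP-D3/TZVP in the gas phase, and a barrier is counted from the reactant as the data set optimised it on its own. Bond orders and charges are ours, at B3LYP-D3(BJ)/def2-SVP on the geometries of the RGD1 data set; the energies are that set's own, at B3LYP-D3/TZVP; the set assigned the saddle point to this reaction with a trained classifier, and it reports no path followed from it at a DFT level.

We begin with the two drawings. In the reactant, the hydroperoxy group hangs on C6 by its inner oxygen, O3. C6 also bears a methyl group and is singly bonded to C8. C8 carries the cyano group and is doubly bonded to the methylene carbon C5. In the product, O3 sits on C5, and the double bond lies between C6 and C8.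

So the bookkeeping is brief. C5-O3 forms. C6-O3 breaks. C8-C5 drops to a single bond, and C6-C8 rises to a double bond. The oxygen-oxygen bond, the methyl group and the cyano group are drawn alike on both sides. The reacting atoms O3, C6, C8 and C5 form a ring of four atoms at the saddle point, with one oxygen held between the two outer carbons of a three-carbon unit.

What does a solver have to settle now? How far is O3 from each of the two carbons at the saddle point? The calculation places C5-O3 at 2.13 Å and C6-O3 at 2.15 Å at the transition state.

How much bonding does O3 keep to either carbon there? A word on the measures we use: the bond orders are of Wiberg's kind, in the IAO basis and the charges are IAO charges, at B3LYP-D3(BJ)/def2-SVP on the data set's geometries. The calculation gives a bond order of 0.41 for C5-O3 at the transition state and a bond order of 0.37 for C6-O3. And what of the carbon skeleton between them? It shows a bond order of 1.41 for C8-C5 and a bond order of 1.35 for C6-C8.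

Where does the saddle point stand between the two drawings? On the bonds to oxygen, the two forming and breaking bonds have made 52% of their change in bond order on average, and this is a central transition state.

Does the oxygen carry charge while it is held between the two carbons? The calculation puts -0.34 e on O3 at the transition state.

Now the energies. What separates the two sides, which differ in where the hydroperoxy group and the double bond sit? The calculation gives a reaction energy in electronic energy at B3LYP-D3/TZVP in the gas phase (between the molecules of the two sides, each as the data set optimised it on its own) that comes to -1.5 kcal/mol.

How high is the climb in the forward direction? The calculation gives a barrier in electronic energy at B3LYP-D3/TZVP in the gas phase (above the reactant as the data set optimised it on its own) that comes to 46.0 kcal/mol. For the way back we have a 47.4 kcal/mol reverse barrier in electronic energy at B3LYP-D3/TZVP in the gas phase (above the product as the data set optimised it on its own).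

Answer: a barrier of 46.0 kcal/mol in electronic energy at B3LYP-D3/TZVP in the gas phase (above the reactant as the data set optimised it on its own); a central transition state.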